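In `C[C:8](=O)[N:1](O)[C:5](N)=[O:4]>>C[C:8](=O)[O:4]/[C:5](N)=[N:1]/O`, the bond C8-O4 has to be made and the bond N1-C8 has to be broken. The class of this step gathers steps that start from one molecule, drawn from two public data sets and recomputed alike, in each of which, as here, a carbon-oxygen bond forms, a carbon-nitrogen bond breaks, a carbon-nitrogen single bond becomes a double bond and a carbon-oxygen double bond becomes a single bond. The class takes in which changing bonds share an atom and leaves out all else in a structure; in size the members go up to 10 non-hydrogen atoms. The reactant is a urea with an acetyl group and a hydroxyl group on one and the same nitrogen, N1. The neighbours of N1 are the acetyl carbon C8, the hydroxyl oxygen and the urea carbon C5. C5 bears the carbonyl oxygen O4 and an amino group, and C8 bears a methyl group and a carbonyl oxygen of its own. N1 and O4 are both attached to C5, so C8 and O4 stand three bonds apart along the chain C8, N1, C5, O4. Reactant and product are isomers, and neither carries a formal charge. The acetyl group passes from nitrogen to oxygen across the urea carbon. In the same step N1-C5 rises to a double bond and C5-O4 drops to a single bond. At the saddle point the reacting atoms C8, N1, C5 and O4 form a ring of four atoms. New in the product are the bond C8-O4 and the double bond N1-C5: C5 now bears O4, the amino group and N1, O4 links C5 to the acetyl carbon, and N1 bears C5 and the hydroxyl oxygen. Gas phase, electronic energies, barriers from the minimum at the reactant end of the path; the geometries come from B3LYP-D3(BJ)/def2-SVP. At B3LYP/def2-SVP this step's barrier is 34.5 kcal/mol, at B3LYP-D3(BJ)/def2-SVP 34.6 kcal/mol: a move by +0.1 kcal/mol. The class's own record, 122 steps computed alike: a median move of +0.3 kcal/mol, eight of ten from -0.5 kcal/mol to +1.0 kcal/mol: this step lies inside that span. In the median the class hardly moves, by +0.3 kcal/mol: what matters is the allowance; what carries over to a next step computed alike is the barrier at B3LYP/def2-SVP plus the class's median, with an allowance of 0.8 kcal/mol, as an estimate of the barrier at B3LYP-D3(BJ)/def2-SVP: eight of ten or more of the counted steps lay inside. If nothing is added, this step's barrier at B3LYP/def2-SVP is 0.1 kcal/mol off the one at B3LYP-D3(BJ)/def2-SVP; once the median is added the distance is 0.2 kcal/mol (the sum: 34.8 kcal/mol): within the allowance; on this step the median added makes the miss larger, not smaller. This step is one of the 122 steps counted.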